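`COc1ccc([C@H:8]([O:6][CH:3]=[CH2:9])[CH:1]=[CH2:4])cc1`

A student asks: how high is the barrier for this step, and how far does that number differ from one level of theory to another?

The ring to look at is the one that the reacting atoms form at the saddle point, six atoms in the sequence C8, O6, C3, C9, C4, C1, and the step as drawn is `COc1ccc([C@H:8]([O:6][CH:3]=[CH2:9])[CH:1]=[CH2:4])cc1>>COc1ccc(/[CH:8]=[CH:1]/[CH2:4][CH2:9][CH:3]=[O:6])cc1`. At the saddle point that ring has the shape of a boat.

Read the reactant from C8. This carbon bears the methoxyphenyl ring, the oxygen O6 and C1, which has a double bond to C4. O6 is also bonded to C3, which has a double bond to C9. The two outer ends of this chain are C9 and C4. In the drawn product, C9-C4 is a new bond and O6-C8 breaks. C3-O6 rises to a double bond, and C8-C1 rises to a double bond. C9-C3 drops to a single bond, and C1-C4 drops to a single bond.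

As drawn, from left to right, this step is a Claisen-type [3,3]-sigmatropic rearrangement of an allyl vinyl or allyl aryl ether, sulfide or amine.

The saddle point and the minima on both sides were optimised at B3LYP-D3(BJ)/def2-SVP in the gas phase. Every other level in this account is a single point on those geometries. That leaves three open questions. How high is the barrier at the geometry's own level? What do the other levels give for this one saddle point? And what do they give for the reaction energy?

Unless the sentence names something else, read every energy as electronic energy at B3LYP-D3(BJ)/def2-SVP in the gas phase and every barrier as measured from the reactant at its lowest located minimum.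

The step starts with a 26.0 kcal/mol barrier at B3LYP-D3(BJ)/def2-SVP in the gas phase, in electronic energy, above the reactant at its lowest located minimum. Leaving the dispersion term out of the energy gives a 26.7 kcal/mol barrier at B3LYP/def2-SVP//B3LYP-D3(BJ)/def2-SVP in the gas phase, in electronic energy, above the reactant at its lowest located minimum. Next, on a new basis set, the calculation yields a 28.3 kcal/mol barrier at PBE0-D3(BJ)/def2-TZVP//B3LYP-D3(BJ)/def2-SVP in the gas phase, in electronic energy, above the reactant at its lowest located minimum. On that same basis set, a further single point returns a 35.3 kcal/mol barrier at M06-2X/def2-TZVP//B3LYP-D3(BJ)/def2-SVP in the gas phase, in electronic energy, above the reactant at its lowest located minimum. A third single point on that basis set comes to a 34.3 kcal/mol barrier at ωB97M-V/def2-TZVP//B3LYP-D3(BJ)/def2-SVP in the gas phase, in electronic energy, above the reactant at its lowest located minimum. A single point on a basis set of its own brings a 32.6 kcal/mol barrier at ωB97X-D/6-311+G(d,p)//B3LYP-D3(BJ)/def2-SVP in the gas phase, in electronic energy, above the reactant at its lowest located minimum.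

Now the reaction energies, taken in the same order. The change from the drawn reactant to the drawn product comes with a reaction energy of -21.3 kcal/mol at B3LYP-D3(BJ)/def2-SVP in the gas phase, in electronic energy, between the reactant and the product, each at its lowest located minimum. Leaving the dispersion term out gives a reaction energy of -23.6 kcal/mol at B3LYP/def2-SVP//B3LYP-D3(BJ)/def2-SVP in the gas phase, in electronic energy, between the reactant and the product, each at its lowest located minimum. The next single point yields a reaction energy of -22.3 kcal/mol at PBE0-D3(BJ)/def2-TZVP//B3LYP-D3(BJ)/def2-SVP in the gas phase, in electronic energy, between the reactant and the product, each at its lowest located minimum. After it stands a reaction energy of -18.4 kcal/mol at M06-2X/def2-TZVP//B3LYP-D3(BJ)/def2-SVP in the gas phase, in electronic energy, between the reactant and the product, each at its lowest located minimum. The third single point on that basis set returns a reaction energy of -19.6 kcal/mol at ωB97M-V/def2-TZVP//B3LYP-D3(BJ)/def2-SVP in the gas phase, in electronic energy, between the reactant and the product, each at its lowest located minimum. The remaining level brings a reaction energy of -22.0 kcal/mol at ωB97X-D/6-311+G(d,p)//B3LYP-D3(BJ)/def2-SVP in the gas phase, in electronic energy, between the reactant and the product, each at its lowest located minimum.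

Only now come the shifts of the barrier, in the same order of levels, each against the geometry's own level. As for the dispersion term, at B3LYP-D3(BJ)/def2-SVP, in electronic energy, the D3(BJ) dispersion term moves the barrier, counted from the reactant at its lowest located minimum, by 0.7 kcal/mol: the two values count as about the same. Next, with B3LYP-D3(BJ)/def2-SVP as the reference, PBE0-D3(BJ)/def2-TZVP//B3LYP-D3(BJ)/def2-SVP gives a barrier, counted from the reactant at its lowest located minimum, that is 2.3 kcal/mol higher, in electronic energy in the gas phase. Then, with B3LYP-D3(BJ)/def2-SVP as the reference, M06-2X/def2-TZVP//B3LYP-D3(BJ)/def2-SVP gives a barrier, counted from the reactant at its lowest located minimum, that is 9.3 kcal/mol higher, in electronic energy in the gas phase. For the third single point on that basis set, with B3LYP-D3(BJ)/def2-SVP as the reference, ωB97M-V/def2-TZVP//B3LYP-D3(BJ)/def2-SVP gives a barrier, counted from the reactant at its lowest located minimum, that is 8.3 kcal/mol higher, in electronic energy in the gas phase. Finally, with B3LYP-D3(BJ)/def2-SVP as the reference, ωB97X-D/6-311+G(d,p)//B3LYP-D3(BJ)/def2-SVP gives a barrier, counted from the reactant at its lowest located minimum, that is 6.6 kcal/mol higher, in electronic energy in the gas phase.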